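The first thought on seeing `[F:8][C:3][F:6].Brc1ccc([C:7]#[C:1]c2ccccc2)cc1>>Brc1ccc([C:7]2=[C:1](c3ccccc3)[C@@:3]2([F:8])[F:6])cc1` goes to the lone carbon with two fluorines on it and to the triple bond between the two ring-bearing carbons. The step drawn here, read from left to right, is an addition of a singlet carbene to an alkyne (a cyclopropene forms). Partner A is `[F:8][C:3][F:6]`, which bears C3, F6 and F8, and partner B is `Brc1ccc([C:7]#[C:1]c2ccccc2)cc1`, which bears C1 and C7. C3 holds only F6 and F8. C7 carries the ring with bromine at its para position, and C1 carries the plain phenyl ring. The two new bonds are C3-C7 and C3-C1. The drawn product has a three-membered ring that keeps one double bond.

The forecaster reasoned that the fluorine lone pairs would feed the empty p orbital of C3 and leave the carbene comparatively unreactive. It judged that the alkyne should be a weaker nucleophile than an alkene. The forecaster argued that conjugation with both rings should lower the barrier a little and also blunt the nucleophile, and it concluded that these effects should largely cancel. The forecaster expected a real barrier above the separated molecules.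

The forecaster assumed that the attack would be electrophilic and that the two new bonds would grow unevenly. It reasoned that the bromine should make the ring on C7 slightly poorer at stabilising charge than the phenyl ring on C1. The forecaster expected C3-C7 to be the shorter, more advanced bond and C3-C1 the longer one, with positive character on C1 spreading into the phenyl ring. The forecaster expected a strongly exothermic step because two strong sigma bonds would replace one pi bond and a divalent carbon. It reasoned that the transition state should therefore come early, with both forming bonds long.

In the calculation the transition state has a single imaginary frequency of 247i cm-1. Energies are given in electronic energy at ωB97M-V/def2-TZVP//B3LYP-D3(BJ)/def2-SVP in the gas phase, unless something else is named, and a barrier is counted from the separated molecules. The step as a whole comes with a reaction energy in electronic energy between the separate, relaxed molecules of the two sides at ωB97M-V/def2-TZVP//B3LYP-D3(BJ)/def2-SVP in the gas phase that comes to -51.7 kcal/mol. How high is the climb to the transition state? With the saddle point and the minima on both sides kept as optimised at B3LYP-D3(BJ)/def2-SVP, the barrier in electronic energy above the separated molecules in the gas phase comes to 5.1 kcal/mol at ωB97X-D/def2-SVP, 7.0 kcal/mol at ωB97X-D/def2-TZVP and 6.6 kcal/mol at ωB97M-V/def2-TZVP. The blind forecast of 13.0 kcal/mol for the barrier in electronic energy above the separated molecules at ωB97M-V/def2-TZVP//B3LYP-D3(BJ)/def2-SVP in the gas phase lies 6.4 kcal/mol over the calculated value.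

What does reaching that point cost each molecule? The computed bill opens with 7.0 kcal/mol of electronic energy to distort partner B into its transition-state shape at B3LYP-D3(BJ)/def2-SVP in the gas phase. Partner A asks for 0.6 kcal/mol of electronic energy to distort partner A into its transition-state shape at B3LYP-D3(BJ)/def2-SVP in the gas phase. Set against these stands an electronic interaction energy of -6.7 kcal/mol between the two distorted partners at the transition state at B3LYP-D3(BJ)/def2-SVP in the gas phase.

Which way does electron density move between the two? The gap from the HOMO of partner B to the LUMO of partner A at B3LYP-D3(BJ)/def2-SVP, 3.6 eV, is smaller than the gap from the HOMO of partner A to the LUMO of partner B at B3LYP-D3(BJ)/def2-SVP, 6.5 eV. Bond orders are Wiberg bond orders in the IAO basis and charges are IAO charges, at B3LYP-D3(BJ)/def2-SVP. On that count, partner A has taken up 0.13 e of charge at the transition state, and partner B has given up 0.13 e of charge at the transition state.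

Now the two new bonds themselves. The optimised structure has a C3-C7 distance of 2.53 Å at the transition state. The forecast of 2.25 Å for C3-C7 is 0.28 Å shorter than the calculated value. The other new bond comes in with a C3-C1 distance of 2.10 Å. The forecast of 2.45 Å for C3-C1 is 0.35 Å longer than the calculated value. The product ring has a C3-C7 distance of 1.45 Å at the product end of the path and a C3-C1 distance of 1.45 Å.

How do the bonds change along the way? Along the path the bonds change in one stage. Along the path C3-C1 changes before C3-C7. The imaginary mode adds a view of the motion itself. There, of the stretching of the two forming bonds in the imaginary mode, C3-C7 makes up 20%, and of the stretching of the two forming bonds in the imaginary mode, C3-C1 makes up 80%.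

The bond orders come next. The transition state carries C3-C7 with a bond order of 0.21 at the transition state and C3-C1 with a bond order of 0.32, beside C7-C1 with a bond order of 2.36. C3-C7 has made 20% of its change in bond order, and C3-C1 has made 31% of its change in bond order. On average the two forming bonds stand at 25% of their change in bond order. The blind forecast that the transition state would be early holds: the saddle point is early.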